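The bonds to be made and broken stand in the labelled reaction `[CH3:9][OH:6].CC(C)C[C:8](C(F)(F)F)=[O:5]>>[CH2:9]=[O:6].CC(C)C[C@@H:8](C(F)(F)F)[OH:5]`. The step drawn here, read from left to right, is an uncatalysed transfer of two hydrogens from an alcohol to a carbonyl group. The alcohol is methanol, `[CH3:9][OH:6]`. Its carbon C9 carries three hydrogens, one of them the named H9, and a single bond to the oxygen O6, and O6 carries H6. The two unnamed hydrogens on C9 stand outside the list of bonds that change and remain on that carbon. The carbonyl partner is the ketone `CC(C)C[C:8](C(F)(F)F)=[O:5]`. Its carbonyl carbon C8 is double-bonded to O5 and carries two carbon substituents: a trifluoromethyl group and an isobutyl group, attached through its methylene end. Neither C8 nor O5 bears a hydrogen in this ketone. Neither reactant has a ring, and all the species as drawn are neutral, with no formal charge on any atom. Each of the two transferred hydrogens keeps the same kind of partner atom across the arrow. H9-C9 breaks and H9-C8 forms, so H9 passes from one carbon to the other. O6-H6 breaks and H6-O5 forms, so H6 passes from one oxygen to the other. The two carbon-oxygen bonds change in opposite senses: C9-O6 rises to a double bond, and C8-O5 drops to a single bond. The carbon-fluorine bonds and the isobutyl group take no part in these changes. The products are formaldehyde, `[CH2:9]=[O:6]`, and the secondary alcohol `CC(C)C[C@H:8]([OH:5])C(F)(F)F`. New in the alcohol are the former H9 on C8 and the former H6 on O5, and C8 now bears four different substituents and is a stereocentre, drawn in one configuration. B3LYP-D3(BJ)/def2-SVP for energies, geometries and harmonic frequencies alike, ideal gases at 298.15 K and 1 atm each; in this class two molecules meet at the saddle point, and barriers count from the separated molecules. Added here are the changes in zero-point energy and thermal enthalpy and the entropy term, which is minus the temperature times the change in entropy. The barrier goes from 19.9 kcal/mol in electronic energy to 30.1 kcal/mol in free energy: by +10.2 kcal/mol. Two molecules become one unit at the saddle point, so free motion turns into vibration: the entropy term alone comes to +13.7 kcal/mol. 91 reactions counted for the class: a median correction of +9.7 kcal/mol, four in five between +8.9 kcal/mol and +10.4 kcal/mol; here it lies inside that range. For a further reaction of the class: its electronic barrier plus 9.7 kcal/mol, margin 0.8 kcal/mol: enough in at least four of five counted reactions. This reaction's own sum, 29.6 kcal/mol, misses the computed 30.1 kcal/mol by 0.5 kcal/mol: inside the margin. With the geometries unchanged, a better level, ωB97M-V/def2-TZVP, gives this step an electronic barrier of 29.7 kcal/mol.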